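Which bonds have to be made and broken in `O=[C:8]=[CH:6]Cl.CCO[CH:3]=[CH2:9]>>CCO[C@@H:3]1[C:8](=O)[C@@H:6](Cl)[CH2:9]1`?

The step drawn here, read from left to right, is a [2+2] cycloaddition of a ketene with an alkene to a cyclobutanone.

Two new carbon-carbon bonds appear on the product side: C6-C9 forms, and C8-C3 forms. On the same side, C6-C8 drops to a single bond, and C3-C9 drops to a single bond.

Which molecules carry these atoms on the left? One is chloroketene, `O=[C:8]=[CH:6]Cl`, whose C8 is the central carbon of the ketene unit, double-bonded to C6 and to oxygen. The other is ethyl vinyl ether, `[CH2:9]=[CH:3]OCC`, whose double bond joins C3 and C9.

What sits at the reacting atoms? C6 carries the chlorine and one hydrogen. C3 carries the ethoxy group and one hydrogen. C9 is the methylene end of the alkene.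

What stands on the right? A single molecule, `CCO[C@H]1C[C@H](Cl)C1=O`, a cyclobutanone with the chlorine and the ethoxy group on the two ring carbons flanking the carbonyl carbon. Both of these carbons are stereocentres, and the drawing gives each a defined configuration.

In this class two molecules become one; a reaction energy here is the product side's energy less the reactant side's, taken between the separate, relaxed molecules of the two sides; geometries, harmonic frequencies and energies are all computed at B3LYP-D3(BJ)/def2-SVP in the gas phase; 298.15 K, every species an ideal gas at 1 atm.

The electronic reaction energy of this step, -28.8 kcal/mol, becomes -12.7 kcal/mol in free energy: the correction amounts to +16.1 kcal/mol.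

Two molecules end as one, so free motion has turned into vibration: the entropy term alone comes to +13.4 kcal/mol; the rest of the correction, +2.7 kcal/mol, is zero-point energy and thermal enthalpy.

Across all classes, over 22,021 computed steps in which two molecules become one (none larger than 28 non-hydrogen atoms), +18.1 kcal/mol is the median correction, and from +16.1 kcal/mol to +19.7 kcal/mol lie four in five; where no class is known, add 18.1 kcal/mol to the electronic reaction energy and keep a margin of 2.0 kcal/mol. The margin is too narrow for some kinds of joining, though, whose correction is only about 15 kcal/mol.

For the 85 steps counted in this class alone the correction has a median of +17.1 kcal/mol and spans +16.0 kcal/mol to +18.3 kcal/mol in four cases of five; this step's own correction lies inside that range.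

On a further step of the class the estimate of the reaction energy in free energy is its electronic reaction energy plus 17.1 kcal/mol, give or take 1.2 kcal/mol (how far that range reaches from its median); what the margin covers is the correction's spread, not the error of a reaction energy.

On this step the coarser rule gives -10.7 kcal/mol against -12.7 kcal/mol computed: 2.0 kcal/mol apart, inside the coarser rule's margin of 2.0 kcal/mol.

By the class's median, -28.8 kcal/mol plus 17.1 kcal/mol, the estimate for this step is -11.7 kcal/mol: a gap of 1.0 kcal/mol to the computed -12.7 kcal/mol, inside the class's margin of 1.2 kcal/mol; the nearer estimate is the class's.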